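I start with what stays the same. Both reactants have a seven-membered carbon ring, and one ring carbon carries a nitro group and a second group. The ring neighbour of that carbon holds the hydrogen that moves. I write out the 2-furyl case: `c1coc([C@@:2]2([N+:4](=[O:8])[O-:6])CCCCC[CH2:3]2)c1>>[O:8]=[N:4][OH:6].c1coc([C:2]2=[CH:3]CCCCC2)c1`. I read it atom by atom. H3 goes from C3 to O6 of the nitro group. H3-O6 forms. H3-C3 breaks. C2-N4 breaks in the same step. C3-C2 rises to a double bond.

Now the one change. The other reactant is `COC[C:2]1([N+:4](=[O:8])[O-:6])CCCCC[CH2:3]1`. The 2-furyl group on C2 has become a methoxymethyl group, and the rest is untouched. This group stands directly on C2, an atom that gives up its bond to N4. The change sits on a reacting atom, then. What does it do to the barrier? What differs between the two transition states? I take these in turn.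

Energies come first. What follows is electronic energy at ωB97M-V/def2-TZVP on geometries from B3LYP-D3(BJ)/def2-SVP in the gas phase, with each barrier counted from the reactant at its lowest located minimum, wherever nothing else is named. Now the barrier itself. From the methoxymethyl member to the 2-furyl member the barrier in electronic energy above the reactant at its lowest located minimum at ωB97M-V/def2-TZVP//B3LYP-D3(BJ)/def2-SVP in the gas phase goes down by 9.4 kcal/mol, from 47.8 kcal/mol to 38.4 kcal/mol.

Next, the two transition states side by side. Charges are IAO charges and bond orders are Wiberg bond orders in the IAO basis, at B3LYP-D3(BJ)/def2-SVP. The group sits on C2. The bond to ask about now is C2-N4. How long is it? C2-N4 at the transition state of the 2-furyl member, 2.50 Å, is longer than that bond at the transition state of the methoxymethyl member, 2.31 Å. How does it stand against the two bonds to hydrogen? At the transition state of the 2-furyl member, C2-N4 is further along than H3-O6, and at the transition state of the 2-furyl member, C2-N4 is further along than H3-C3. I turn to the methoxymethyl member. C2-N4 is further along than H3-C3 at the transition state of the methoxymethyl member, and at the transition state of the methoxymethyl member, H3-O6 is less advanced than C2-N4.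

Now the hydrogen, on its way from C3 to O6. What about H3-C3? H3-C3 at the transition state of the methoxymethyl member, 1.34 Å, is longer than that bond at the transition state of the 2-furyl member, 1.29 Å. And H3-O6? H3-O6 at the transition state of the methoxymethyl member, 1.30 Å, is shorter than that bond at the transition state of the 2-furyl member, 1.34 Å. Within the methoxymethyl member I set the two against each other. H3-C3 and H3-O6 are about equally far along at the transition state of the methoxymethyl member.

Then the charges. The two members are about the same in the charge on H3, the charge on C3 and the charge on C2, all at the transition state. That leaves the nitro group, and I read it member by member. The 2-furyl member carries N4 with a charge of 0.24 e at the transition state of the 2-furyl member beside O6 with a charge of -0.36 e. The methoxymethyl member carries N4 with a charge of 0.26 e at the transition state of the methoxymethyl member beside O6 with a charge of -0.34 e.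

Where on the path does each transition state stand? The transition state of the 2-furyl member is central, and the transition state of the methoxymethyl member is late. Where does the step end? The reaction energy in electronic energy between the separate, relaxed molecules of the two sides at ωB97M-V/def2-TZVP//B3LYP-D3(BJ)/def2-SVP in the gas phase for the methoxymethyl member, 20.1 kcal/mol, is higher than that for the 2-furyl member, 13.6 kcal/mol. One further look at the barriers. The barrier in electronic energy above the reactant at its lowest located minimum at B3LYP-D3(BJ)/def2-SVP in the gas phase for the 2-furyl member, 32.2 kcal/mol, is lower than that for the methoxymethyl member, 44.4 kcal/mol.

And the C2-N4 distance beside the barrier?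

In this pair the lower barrier in electronic energy above the reactant at its lowest located minimum at ωB97M-V/def2-TZVP//B3LYP-D3(BJ)/def2-SVP in the gas phase goes with the longer C2-N4 distance at the transition state.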